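The forecaster got the structures, the list of bonds that change, the level, the medium and the question, and it got no number from the calculation. What it had to work from is this reaction: `C[N:7]([C:4](=O)O)[CH2:1]N>>C/[N:7]=[CH:1]/N.O=[CH:4]O`. In the starting material `C[N:7]([CH2:1]N)[C:4](=O)O`, N7 carries a methyl group, the acid carbon C4 and the carbon C1. C1 carries an amino group and the hydrogen H1, so it sits between two nitrogens. C4 carries a carbonyl oxygen and a hydroxyl group, and it keeps both in the product. Two fragments come out, `C/[N:7]=[CH:1]/N` and `O=[CH:4]O`. Reading the labels across the arrow, H1 leaves C1 and lands on C4, C4-H1 is the new bond, N7-C4 breaks, and C1-N7 rises to a double bond. The hydrogen has to travel between two carbons that are both joined to N7, and the reacting atoms H1, C1, N7 and C4 make a ring of four atoms at the transition state.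

The forecaster pictured H1 moving as a hydride from C1 to C4 while N7-C4 would be breaking. It reasoned that the ring of four would force the hydrogen along a bent path, and it expected that to be expensive. The forecaster argued that the two nitrogens on C1 would spread the positive charge growing there as the hydride left. It also reasoned that C4 would be a natural acceptor for the hydride. The forecaster thought the breaking of N7-C4 would relieve the negative charge building on the acid fragment. The forecaster judged the barrier from the cost set against the help, and it guessed a single figure. At the top of the climb it expected C1-H1 to be stretched well past a normal length. The forecaster expected the two distances to the hydrogen to lie close to each other, with the forming C4-H1 the longer one. It concluded that the transition state should be central, since the hydride would leave a strongly stabilised carbon for one whose bond to nitrogen would be only partly broken.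

Now for the height of the climb. Unless something else is named, an energy here is an electronic energy at M06-2X/def2-TZVP on geometries from B3LYP-D3(BJ)/def2-SVP in the gas phase, and a barrier is counted from the minimum at the reactant end of the path. On the geometries optimised at B3LYP-D3(BJ)/def2-SVP, the saddle point's and those of the minima on both sides, the barrier in electronic energy above the minimum at the reactant end of the path in the gas phase comes to 79.9 kcal/mol at B3LYP-D3(BJ)/def2-SVP, 81.8 kcal/mol at ωB97M-V/def2-TZVP and 83.2 kcal/mol at M06-2X/def2-TZVP. The blind forecast of 42.0 kcal/mol for the barrier in electronic energy above the minimum at the reactant end of the path at M06-2X/def2-TZVP//B3LYP-D3(BJ)/def2-SVP in the gas phase lies 41.2 kcal/mol under the calculated value. The path then closes with an 11.1 kcal/mol reaction energy in electronic energy between the minima at the two ends of the path at M06-2X/def2-TZVP//B3LYP-D3(BJ)/def2-SVP in the gas phase.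

The next question is what the top of the climb looks like. The optimised structure has a single imaginary frequency of 1118i cm-1. Of the stretching of the three forming and breaking bonds in the imaginary mode, C4-H1 makes up 50%. Of the stretching of the three forming and breaking bonds in the imaginary mode, C1-H1 makes up 48%. Of the stretching of the three forming and breaking bonds in the imaginary mode, N7-C4 makes up 2%. Along the path C1-H1 and C4-H1 change together.

Take the bond that breaks at C1. The calculation has a C1-H1 distance of 1.10 Å at the reactant end of the path and a C1-H1 distance of 1.74 Å at the transition state. The forecast of 1.38 Å for C1-H1 is 0.36 Å shorter than the calculated value. On the receiving carbon, the computed structures have a C4-H1 distance of 1.12 Å at the product end of the path and a C4-H1 distance of 1.34 Å at the transition state. The forecast of 1.42 Å for C4-H1 is 0.08 Å longer than the calculated value and counts as a hit. The guess that C4-H1 would be the longer distance to the hydrogen does not hold: C1-H1 is the longer, and the two lie further apart than forecast. The bond to nitrogen that has to go comes with an N7-C4 distance of 1.36 Å at the reactant end of the path and an N7-C4 distance of 1.52 Å at the transition state.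

Charges and bond orders are the next thing a chemist would ask for. The charges are IAO charges and the bond orders are of Wiberg's kind, in the IAO basis, at B3LYP-D3(BJ)/def2-SVP. The hydrogen and the carbon it leaves open the path with 0.13 e on H1 at the reactant end of the path and -0.03 e on C1. Next come -0.07 e on H1 at the transition state and 0.20 e on C1. The two atoms of the bond to nitrogen open with -0.19 e on N7 at the reactant end of the path and 0.56 e on C4. Next come -0.29 e on N7 at the transition state and 0.48 e on C4.

The bonds at the top of the climb show a bond order of 0.55 for C4-H1 and a bond order of 0.23 for C1-H1. Beside them stand a bond order of 0.80 for N7-C4 and a bond order of 1.11 for C1-N7. How far has each bond come? C4-H1 has covered 62% of the way to its product bond order. C1-H1 has covered 76% of the way to its product bond order. N7-C4 has covered 32% of the way to its product bond order. On average the three forming and breaking bonds stand at 56% of their change in bond order. As to where the transition state stands on the way from start to products, the blind forecast that the transition state would be central holds: this is a central transition state.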